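`[Pd+:5](<-[OH:3][B-:4]([c:2]1ccc(cc1)F)(O)O)([c:1]1c(nc(nc1)C#N)N(Cc1ccccc1)NC(=O)OC(C)(C)C)<-[P:6](C)(C)c1ccccc1`

Palladium Pd5 keeps its pyrimidine ring through C1 on both sides of the step, and O3 stays bonded to Pd5 and to B4. The nitrile and the benzyl-bearing nitrogen chain with its tert-butyl carbamate also remain on that ring throughout. The step is drawn here: `[Pd+:5](<-[OH:3][B-:4]([c:2]1ccc(cc1)F)(O)O)([c:1]1c(nc(nc1)C#N)N(Cc1ccccc1)NC(=O)OC(C)(C)C)<-[P:6](C)(C)c1ccccc1>>[Pd:5]([c:1]1c(nc(C#N)nc1)N(NC(OC(C)(C)C)=O)Cc1ccccc1)([c:2]1ccc(F)cc1)(<-[OH:3][B:4](O)O)<-[P:6](C)(C)c1ccccc1`

The drawing shows a transmetalation from a bound boronate. In the drawing of the start, Pd5 holds C1, O3 and P6, and B4 carries O3, two hydroxy groups and the fluorophenyl ring. The phosphine is dimethylphenylphosphine, bound through P6. At the start C2 is bound to B4 and already reaches the fourth site on Pd5. Pd5-C2 forms and C2-B4 breaks. In the drawing of the end, Pd5 holds both aryl carbons along with O3 and P6, and B4 carries O3 and two hydroxy groups. A neural network potential named OrbMol v2 provided coordinates and energies.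

The forecaster took the start for a neutral zwitterion, with cationic palladium holding a tetrahedral borate through O3 and the ipso carbon of the fluorophenyl group already leaning toward the open site, and judged that little reorganisation was needed. The motion it pictured was mainly that carbon sliding from boron to palladium while boron flattened toward boric acid, still attached through O3. It reasoned that the nucleophilic borate carbon and the electrophilic palladium, made poorer still by the electron-hungry cyanopyrimidinyl ligand, pulled toward an easy climb, while the strained four-membered ring, the poor site opposite the phosphine and the loss of contacts in the start pushed the other way. It judged the step clearly downhill, for charge separation collapsed in the gas phase, a strong palladium-aryl bond formed and neutral boric acid gained its planar stabilisation. Against this it set the weak dative contact of O3 opposite C1 and the two aryl groups sitting side by side, which limited the gain. Finally it reasoned that so exothermic a step had an early saddle point, with the new bond still well stretched and the old one only partly drawn out.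

Gas-phase electronic energy is meant, measured from the first minimum, if nothing else is said. The computation gives an 8.7 kcal/mol barrier in electronic energy. The path was traced from a single starting conformer. On the barrier in electronic energy the forecaster said 9.0 kcal/mol, which is 0.3 kcal/mol too high. The potential mimics ωB97M-V/def2-TZVPD. The same saddle point carries 8.5 kcal/mol as the free energy of activation at 298 K (low modes after Grimme). The end lies 4.5 kcal/mol below the start in electronic energy. On end minus start in electronic energy the forecaster named -19.0 kcal/mol, which is 14.5 kcal/mol too low. The free energy of the step at 298 K comes to -5.3 kcal/mol. Only this step of the coupling was computed, starting from the bound boronate.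

What does the saddle point look like? At the saddle point C2 stands opposite P6, and O3 opposite C1. At the transition state the angle P6-Pd5-C2 is 170°, in the form it reaches 169°. Pd5-C1 goes from 1.99 Å in the form it leaves to 2.00 Å in the transition state and to 1.98 Å in the form it reaches. In the form it leaves B4-O3 is 1.57 Å, at the transition state 1.49 Å, in the form it reaches 1.42 Å. The total of the angles between the oxygens at B4 goes from 328° in the form it leaves to 343° at the saddle point and to 360° in the form it reaches. In the form it leaves Pd5-C2 is 2.30 Å, at the transition state 2.14 Å, in the form it reaches 2.03 Å. For the forming bond at the saddle point the forecast came to 2.22 Å, 0.08 Å too long. In the form it leaves C2-B4 is 1.67 Å, at the saddle point 2.02 Å. The forecast of 1.83 Å for the breaking bond at the saddle point was 0.19 Å too short.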